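How high is the barrier of `CO[C:6](C[CH3:7])=[O:2]>>CO[C:6]1([OH:2])C[CH2:7]1`, and how far does that number depend on the level of theory?

Start with the four atoms C6, O2, H7 and C7, which form the ring of reacting atoms at the saddle point. Read the drawing slowly. In the reactant, C6 is the carbonyl carbon of the ester group: it carries O2 by a double bond, the methoxy group and the ethyl chain. C7 is the methyl end of that chain, and H7 is one of its hydrogens. Now look at the product. C6 still holds the methoxy group, O2 has become a hydroxyl oxygen bearing the former H7, and C7 has given up that hydrogen and joined C6. A three-membered ring has closed from C6, C7 and the methylene carbon between them. Two bonds form, C7-C6 and O2-H7. C7-H7 breaks, and C6-O2 drops to a single bond.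

The saddle point and the minima on both sides were optimised at B3LYP-D3(BJ)/def2-SVP, and every other level here is a single point on those geometries. Two questions stand open. How high is the barrier at the geometry's own level? And what do the other levels give for the barrier and the reaction energy on those same structures?

Take them in turn. Unless something else is named, an energy here is an electronic energy at B3LYP-D3(BJ)/def2-SVP in the gas phase, and a barrier is counted from the minimum at the reactant end of the path. For this step the calculation finds a barrier in electronic energy above the minimum at the reactant end of the path at B3LYP-D3(BJ)/def2-SVP in the gas phase that comes to 91.3 kcal/mol. The two ends of the step are separated by a 43.4 kcal/mol reaction energy in electronic energy between the minima at the two ends of the path at B3LYP-D3(BJ)/def2-SVP in the gas phase.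

Next comes B3LYP/def2-SVP, which keeps the basis set of the geometry's own level. On those geometries, the calculation yields a barrier in electronic energy above the minimum at the reactant end of the path at B3LYP/def2-SVP//B3LYP-D3(BJ)/def2-SVP in the gas phase that comes to 91.7 kcal/mol. For the two ends of the step, the computed figure is a 43.8 kcal/mol reaction energy in electronic energy between the minima at the two ends of the path at B3LYP/def2-SVP//B3LYP-D3(BJ)/def2-SVP in the gas phase. Set against the starting figure, in electronic energy in the gas phase, the change from B3LYP-D3(BJ)/def2-SVP to B3LYP/def2-SVP//B3LYP-D3(BJ)/def2-SVP moves the barrier, counted from the minimum at the reactant end of the path, by 0.4 kcal/mol, which counts as about the same.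

One level remains, and its name differs in the method and in the basis set alike. On the same geometries, the calculation arrives at a barrier in electronic energy above the minimum at the reactant end of the path at ωB97M-V/def2-TZVP//B3LYP-D3(BJ)/def2-SVP in the gas phase that comes to 90.4 kcal/mol. The two ends of the step now stand at a 40.1 kcal/mol reaction energy in electronic energy between the minima at the two ends of the path at ωB97M-V/def2-TZVP//B3LYP-D3(BJ)/def2-SVP in the gas phase. Set against the starting figure once again, in electronic energy in the gas phase, the change from B3LYP-D3(BJ)/def2-SVP to ωB97M-V/def2-TZVP//B3LYP-D3(BJ)/def2-SVP moves the barrier, counted from the minimum at the reactant end of the path, by 0.9 kcal/mol, which counts as about the same.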